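`COC(OC)C(C)(C)[c:7]1[n:2][s:6][c:9](=O)[o:5]1>>COC(OC)C(C)(C)[C:7]#[N+:2][S-:6].O=[C:9]=[O:5]`

`CC(C)CC(C)(C)[c:7]1[n:2][s:6][c:9](=O)[o:5]1>>CC(C)CC(C)(C)[C:7]#[N+:2][S-:6].O=[C:9]=[O:5]`

Each of the two reactions drawn here, read from left to right, is a loss of carbon dioxide from a 1,3,4-oxathiazol-2-one to a nitrile sulfide.

Same core in both the dimethoxymethyl member and the isobutyl member: a five-membered heterocycle with an exocyclic carbonyl oxygen. Going round the ring: C7 bonded to N2, N2 to S6, S6 to C9, C9 to O5, O5 back to C7. The carbonyl oxygen sits on C9. C7 carries the ring's one substituent, a carbon with no hydrogen on it, and that carbon holds two methyl groups in both members. Bond changes, same for both: C7-O5 breaks and S6-C9 breaks, which cuts the ring in two. No bond forms between atoms that started apart. C7-N2 is drawn as a triple bond in the nitrile sulfide, and C9-O5 as a double bond in carbon dioxide. The remaining position on that substituent carbon is what differs: the dimethoxymethyl member has there a carbon bearing one hydrogen and two methoxy groups, the isobutyl member a methylene leading to an isopropyl end. This group stands not on a reacting atom but on the neighbour of one: it sits one carbon removed from C7. Products: carbon dioxide from C9, O5 and the carbonyl oxygen; the nitrile sulfide from C7, N2 and S6, with the substituent still on C7, positive charge drawn on N2 and negative charge on S6.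

All barriers here are electronic energies from one level, B3LYP-D3(BJ)/def2-SVP; one set of geometries, from the gas phase, serves both media; either member's barrier starts from the reactant at its lowest located minimum; two barriers that lie 1.0 kcal/mol or less apart count as too close to call.

The dimethoxymethyl member's barrier stands at 30.0 kcal/mol and the isobutyl member's at 31.9 kcal/mol in the gas phase; the gap is 1.9 kcal/mol, and the lower barrier is the dimethoxymethyl member's.

For the dimethoxymethyl member the barrier in a conductor-like polarizable continuum model of acetonitrile is 29.5 kcal/mol, for the isobutyl member it is 29.6 kcal/mol, a gap of 0.1 kcal/mol: too close to call.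

Between the gas phase and the conductor-like model of acetonitrile the two barriers move by -0.5 kcal/mol (the dimethoxymethyl member) and -2.3 kcal/mol (the isobutyl member); the isobutyl member's barrier less the dimethoxymethyl member's makes a gap of +1.9 kcal/mol before the change and of +0.1 kcal/mol after, a move of 1.8 kcal/mol.

Among 189 counted pairs that 157 reactions of the class form, barriers move by 1.1 kcal/mol in the median, gaps by 0.5 kcal/mol, each taken without its sign; in eight of ten pairs the gap moves by 1.3 kcal/mol at most; where the gap is called in the gas phase, in 73 pairs, the order holds in the conductor-like model of acetonitrile in 51, turns in none and is too close to call in 22; this pair is one of those counted.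

Where a further pair of the class comes in, the estimate of the gap in the conductor-like model of acetonitrile is the gap in the gas phase, to within 1.3 kcal/mol in eight cases of ten; a single barrier is another matter: its median move, 1.1 kcal/mol, is at least twice the gap's, 0.5 kcal/mol; the 1.3 kcal/mol comes from the spread of the gaps' moves and says nothing of the error of the continuum model.

This pair's gap moves by 1.8 kcal/mol, beyond the allowance of 1.3 kcal/mol; the pair's order, called in the gas phase, comes too close to call in the conductor-like model of acetonitrile.

How often such an estimate holds was counted on some computed cases of the class; for further cases it may hold less often.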